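`C#C/[CH:5]=[CH:8]/[C:2](=[O:9])[NH2:1]`

A terminal alkyne sits on C5 and a primary amide on C8, the two ends of the carbon-carbon double bond in this step: `C#C/[CH:5]=[CH:8]/[C:2](=[O:9])[NH2:1]>>C#C[CH:5]([CH:8]=[C:2]=[O:9])[NH2:1]`. The steps of one class all share one pattern of changing bonds between the same elements; in this step a carbon-nitrogen bond forms, a carbon-nitrogen bond breaks, a carbon-carbon single bond becomes a double bond and a carbon-carbon double bond becomes a single bond; the members are steps that start from one molecule, taken from two public data sets and computed anew. Membership goes by the changing bonds and by which of them share an atom, not by what else the molecule bears; the largest member has 9 non-hydrogen atoms. The reactant is an open chain. C5 carries one hydrogen and the ethynyl group; C8 carries one hydrogen and is joined by a single bond to the amide carbon C2. C2 holds the carbonyl oxygen O9 and the amino nitrogen N1, and N1 bears two hydrogens. The ethynyl group and the amide stand trans across the double bond as drawn. The amino group changes carbon: N1-C5 forms and C2-N1 breaks. Along the chain, C8-C5 drops to a single bond and C2-C8 rises to a double bond. The product `C#C[CH:5]([NH2:1])[CH:8]=[C:2]=[O:9]` is a ketene, with C2 now double-bonded to both C8 and O9; C5 now bears the amino group, the ethynyl group, C8 and one hydrogen. At the saddle point N1, C2, C8 and C5 form a ring of four atoms, and O9 lies outside it. One level throughout, B3LYP-D3(BJ)/def2-SVP, gas phase, geometries and harmonic frequencies included; in this class one molecule passes through the saddle point; each barrier is taken from the minimum at the reactant end of the path. The energy that vibrations keep at absolute zero, the zero-point energy, differs between starting point and saddle point: that difference is added to the electronic barrier. With zero-point energy the barrier of this step reads 59.8 kcal/mol, in electronic energy 60.9 kcal/mol: they differ by the correction, -1.1 kcal/mol. 165 steps of the class are counted: their median correction is -1.8 kcal/mol, and four of five run from -2.9 kcal/mol to -1.1 kcal/mol; this step's correction lies at the upper end of that range. A margin of 1.1 kcal/mol around the electronic barrier less 1.8 kcal/mol took in at least four in five of these steps: keep it for a further step. 60.9 kcal/mol less 1.8 kcal/mol leaves 59.1 kcal/mol; computed: 59.8 kcal/mol; the gap, 0.7 kcal/mol, lies inside the margin.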